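Start with what sits on the atoms that react, here in the drawing: `[CH:1]#[N+:6][S-:2].O=C(c1ccco1)[CH:7]=[CH2:4]>>O=C(c1ccco1)[C@H:7]1[S:2][N:6]=[CH:1][CH2:4]1`. You can see that C1 carries one hydrogen and nothing else besides its link to N6, and N6 bears the formal positive charge. On the far side of N6 sits S2, a terminal sulfur with the formal negative charge. In the other molecule, C4 is a bare methylene end with two hydrogens. C7 carries one hydrogen and the carbonyl group, and the carbonyl carbon in turn holds a furan ring, joined through the carbon next to the ring oxygen.

The step drawn here, read from left to right, is a 1,3-dipolar cycloaddition of a nitrile sulfide to an alkene.

Now read the changes off the drawing. Two bonds form: C1-C4 and S2-C7. C4-C7 drops to a single bond, and C1-N6, drawn triple on the left, is drawn double on the right. The formal charges on N6 and S2 are gone on the right. So the right-hand side holds a new five-membered ring beside the furan ring. The carbonyl group stays outside that new ring, on C7, which has S2 as a neighbour there, and C7 is drawn as a stereocentre.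

You need two conventions for the walk along the path. Barriers are counted from the complex of the two partners; unless something else is named they are given in electronic energy, in the gas phase, at B3LYP-D3(BJ)/def2-SVP. Bond orders are Wiberg bond orders in the IAO basis.

Watch C1-C4 and S2-C7: at 1% of the stretch of the path in which the bonds change the electronic energy at B3LYP-D3(BJ)/def2-SVP in the gas phase is 3.6 kcal/mol above the complex of the two partners, with C1-C4 at 2.70 Å (bond order 0.06), S2-C7 at 3.09 Å (0.05).

Where does the transition state lie? The transition state lies at 26% of the stretch of the path in which the bonds change. Judged by how far the bond changes have come, the transition state is early. The path runs in one stage.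

How high is that saddle point? The calculation gives a 6.6 kcal/mol barrier in electronic energy above the complex of the two partners at B3LYP-D3(BJ)/def2-SVP in the gas phase. Right beside that comes a 9.9 kcal/mol barrier in electronic energy above the complex of the two partners at ωB97M-V/def2-TZVP//B3LYP-D3(BJ)/def2-SVP in the gas phase.

The transition state is s-cis: the non-reacting carbonyl group on C7 has its oxygen on the same side of its bond to C7 as the double bond C4-C7.

Turn back to C1-C4 and S2-C7 once more: at 76% of the stretch of the path in which the bonds change the electronic energy at B3LYP-D3(BJ)/def2-SVP in the gas phase is 20.1 kcal/mol below the complex of the two partners, with C1-C4 at 1.54 Å (bond order 0.95), S2-C7 at 2.44 Å (0.66).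

At 76% of that stretch the path is not yet at its end: the energy there lies 20.0 kcal/mol above the minimum at the product end of the path. The step as drawn carries a -40.1 kcal/mol reaction energy in electronic energy between the minima at the two ends of the path at B3LYP-D3(BJ)/def2-SVP in the gas phase.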